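On the board stands `[CH2:7]=[N+:2]=[N-:6].CN(C)C(=O)C[C:9]#[CH:3]>>CN(C)C(=O)C[C:9]1=[CH:3][CH2:7][N:2]=[N:6]1`. C7 carries two hydrogens and is bonded to N2, and N2 is bonded to the terminal N6. C3 is the terminal carbon of the alkyne and carries one hydrogen. C9, its neighbour across the triple bond, carries a methylene group, and that methylene group leads on to the carbonyl carbon of the dimethylamide group. Partner A is `[CH2:7]=[N+:2]=[N-:6]`, which bears N2, N6 and C7, and partner B is `[CH:3]#[C:9]CC(=O)N(C)C`, which bears C3 and C9.

As drawn, from left to right, this step is a 1,3-dipolar cycloaddition of a diazo compound to an alkyne.

What has to change? Two bonds form, C7-C3 and N6-C9. The drawn product holds a five-membered ring. As drawn, C7-N2 drops to a single bond, and C3-C9 goes from a triple to a double bond.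

That leaves us with open questions. How far have the two new bonds come at the saddle point? Which partner gives electrons to the other? What does it cost to bend each partner into shape? How high is the climb, and where does the step end?

We take the geometry to begin with. The reacting atoms form a ring of five atoms at the saddle point, with 2.23 Å for C7-C3 and 2.38 Å for N6-C9 at the transition state. At the other end of the path we find a C7-C3 distance of 1.49 Å at the product end of the path and an N6-C9 distance of 1.44 Å. To say how far each bond has come, we need a scale: the charges are IAO charges and the bond orders are of Wiberg's kind, in the IAO basis, at B3LYP-D3(BJ)/def2-SVP. On that scale, the bond order of C7-C3 at the transition state, 0.32, is larger than that of N6-C9, 0.23. The bonds being given up stand at a bond order of 1.33 for C7-N2 at the transition state, a bond order of 2.57 for C3-C9 and a bond order of 2.30 for N2-N6. The two forming bonds have made 26% of their change in bond order on average. The transition state is early. Is this one motion from end to end? The path has a single stage, and the saddle point has a single imaginary frequency of 474i cm-1.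

Now the electrons. On partner A, we set a charge of -0.41 e on C7 at the reactant end of the path beside a charge of -0.29 e on C7 at the transition state. At its other end, we set a charge of -0.17 e on N6 at the reactant end of the path beside a charge of -0.10 e on N6 at the transition state. On partner B, we set a charge of -0.02 e on C9 at the reactant end of the path beside a charge of -0.07 e on C9 at the transition state. Its terminal carbon has a charge of -0.25 e on C3 at the reactant end of the path and a charge of -0.25 e on C3 at the transition state.

Energies come next, and for them a convention: unless the sentence names something else, read every energy as electronic energy at ωB97M-V/def2-TZVP on geometries from B3LYP-D3(BJ)/def2-SVP in the gas phase and every barrier as measured from the complex of the two partners. Which pairing of frontier orbitals lies closer? Here, the gap from the HOMO of partner B to the LUMO of partner A at B3LYP-D3(BJ)/def2-SVP, 5.3 eV, is smaller than the gap from the HOMO of partner A to the LUMO of partner B at B3LYP-D3(BJ)/def2-SVP, 6.5 eV.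

How high is the climb? The calculation gives a barrier of 19.7 kcal/mol in electronic energy above the complex of the two partners at ωB97M-V/def2-TZVP//B3LYP-D3(BJ)/def2-SVP in the gas phase.

And the price of bending each partner into shape? In the calculation, the 16.1 kcal/mol of electronic energy to distort partner A, the 8.4 kcal/mol of electronic energy to distort partner B and the electronic interaction energy of -11.5 kcal/mol between them add up to the barrier of 13.0 kcal/mol in electronic energy above the separated molecules at B3LYP-D3(BJ)/def2-SVP in the gas phase.

Where does the step end? It closes with a reaction energy that comes to -55.1 kcal/mol in electronic energy between the minima at the two ends of the path at ωB97M-V/def2-TZVP//B3LYP-D3(BJ)/def2-SVP in the gas phase.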